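What can be told from two drawings alone? The forecaster thought at once of a four-membered ring falling apart into two unsaturated fragments. The ring is `C[C@@H:8]1[C:5](=O)[CH2:2][CH2:1]1`, and the fragments are `C[CH:8]=[C:5]=O` and `[CH2:2]=[CH2:1]`. Read off the drawings, C8-C1 breaks and C2-C5 breaks, while C8-C5 rises to a double bond and C1-C2 rises to a double bond. C5 bears the oxygen, and C8 bears the methyl group.

How would the two breaking bonds share the work? The forecaster reasoned that the bond next to the carbonyl carbon should stretch further, since that carbon is already unsaturated and has to let go of its partner to become the middle carbon of the cumulated system. The forecaster argued that the methyl group could stabilise whatever charge or radical character develops at its carbon, so that the bond between the two saturated carbons should stay closer to its starting length. How costly would the whole event be? The forecaster reasoned that cleaving two single bonds of a saturated ring should be a demanding thermal fragmentation, and it expected the methyl group and the opening of the ring to ease that cost somewhat. Where on the way would the top lie? The forecaster judged that the products should sit above the reactant, so that the saddle point should come past the midpoint of the stretching.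

Each of these points needs its own number. Lengths come before anything else, and a length at the top means something only against its starting value. The optimised reactant has a C8-C1 distance of 1.56 Å at the reactant end of the path and a C2-C5 distance of 1.53 Å. At the saddle point, where the reacting atoms form a ring of four atoms, the bond from the methyl-bearing carbon appears as a C8-C1 distance of 2.59 Å at the transition state. On that distance, the forecast of 1.95 Å for C8-C1 is 0.64 Å shorter than the calculated value. What of the bond at the carbonyl carbon? The same structure shows a C2-C5 distance of 1.78 Å. The forecast of 2.30 Å for C2-C5 is 0.52 Å longer than the calculated value.

A distance is one measure of a bond; how much bonding is left is another question, and it needs a definition. For what comes next, the bond orders are of Wiberg's kind, in the IAO basis and the charges are IAO charges, at B3LYP-D3(BJ)/def2-SVP. By that measure the calculation finds a bond order of 0.27 for C8-C1 at the transition state and a bond order of 0.56 for C2-C5. The two bonds that take up double-bond character also have to be asked about, and they show a bond order of 1.41 for C8-C5 and a bond order of 1.35 for C1-C2. Set against the whole change that each breaking bond undergoes, C8-C1 stands at 73% of its change in bond order, and C2-C5 stands at 41% of its change in bond order. Is there a resting point somewhere between the two cleavages? In the calculation, the path has a single stage.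

Now the height, which needs a convention before any value can be read: unless something else is named, an energy here is an electronic energy at ωB97M-V/def2-TZVP on geometries from B3LYP-D3(BJ)/def2-SVP in the gas phase, and a barrier is counted from the minimum at the reactant end of the path. How far apart do the two ends of the path lie? The computed answer is a 28.4 kcal/mol reaction energy in electronic energy between the minima at the two ends of the path at ωB97M-V/def2-TZVP//B3LYP-D3(BJ)/def2-SVP in the gas phase. The climb to the saddle point comes out as a 55.5 kcal/mol barrier in electronic energy above the minimum at the reactant end of the path at ωB97M-V/def2-TZVP//B3LYP-D3(BJ)/def2-SVP in the gas phase. As to that climb, the blind forecast of 54.0 kcal/mol for the barrier in electronic energy above the minimum at the reactant end of the path at ωB97M-V/def2-TZVP//B3LYP-D3(BJ)/def2-SVP in the gas phase lies 1.5 kcal/mol under the calculated value and counts as a hit.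

One question is left: where along the way does the top stand? For the pair, on average the two breaking bonds stand at 57% of their change in bond order at the transition state. The blind forecast that the transition state would be late does not hold: the transition state is central.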